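`CC[C:4](=[CH2:3])[CH2:8][B-:7](F)(F)[N+:1](C)=[CH2:9]>>CC[C:4]([CH2:3][CH2:9][N:1](C)[B:7](F)F)=[CH2:8]`

`C[N+:1]([B-:7](F)(F)[CH2:8][C:4](c1cccc(C#N)c1)=[CH2:3])=[CH2:9]>>C[N:1]([B:7](F)F)[CH2:9][CH2:3][C:4](c1cccc(C#N)c1)=[CH2:8]`

Taken from left to right as drawn, each of the two reactions is a transfer of the allyl group from boron to the imine carbon within the adduct of an allylborane with an imine, over a ring of six, giving an aminoborane.

In the ethyl member and the 3-cyanophenyl member alike, one molecule stands on each side of the arrow, and the right-hand molecule is built from the same atoms as the left-hand one. On the left, boron B7 carries two fluorines, is bonded to N1 and to the methylene carbon C8, and bears a formal minus charge. N1 bears a formal plus charge, carries a methyl group and is double-bonded to the methylene carbon C9. C8 is joined to C4, and C4 is double-bonded to the terminal methylene carbon C3. On the right, B7 and N1 carry no formal charge. The new bond is C3-C9, which forms between the two methylene ends. C8-B7 breaks. C3-C4 drops to a single bond, C4-C8 rises to a double bond, and N1-C9 drops to a single bond. The one group that differs stands on C4 on each side: an ethyl group in the ethyl member, a 3-cyanophenyl group in the 3-cyanophenyl member. It is attached directly to an atom whose bonds to C3 and C8 change, and it sits next to C3 and C8, the carbons that gain and lose a bond. In the 3-cyanophenyl member, the cyano group stands on the ring, meta to the ring carbon bonded to C4.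

At neither level is a structure relaxed again: reactants and products stand as optimised at B3LYP-D3(BJ)/def2-SVP; a reaction energy is, for both members, the difference between the reactant and the product, each at its lowest located minimum, left-hand side subtracted from right-hand side; which member has the lower, that is the more negative, reaction energy is said only for differences above 1.0 kcal/mol; only the level changes; the reaction energies stay electronic and in the gas phase.

The reaction energies at M06-2X/def2-TZVP are -25.1 kcal/mol (the ethyl member) and -24.0 kcal/mol (the 3-cyanophenyl member); the difference comes to 1.1 kcal/mol, and the lower value belongs to the ethyl member.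

For the reaction energy at ωB97M-V/def2-TZVP the calculation returns -24.6 kcal/mol for the ethyl member and -23.8 kcal/mol for the 3-cyanophenyl member; with a difference of 0.8 kcal/mol no lower member is named.

The 3-cyanophenyl member's reaction energy less the ethyl member's equals the energy of an exchange on paper, in which the 3-cyanophenyl member's reaction runs forwards and the ethyl member's backwards.

As the level changes, the ethyl member's reaction energy shifts by +0.5 kcal/mol, the 3-cyanophenyl member's by +0.2 kcal/mol: the difference goes from +1.1 kcal/mol to +0.8 kcal/mol, a change of 0.3 kcal/mol.

For 182 counted pairs from 134 reactions of the class, one reaction energy shifts by 0.3 kcal/mol and a pair's difference by 0.2 kcal/mol (median sizes); in eight pairs out of ten the difference changes by 0.3 kcal/mol at most; for the 128 pairs that can be ranked at M06-2X/def2-TZVP, the ranking at ωB97M-V/def2-TZVP is the same in 113, reversed in none and too close to call in 15; this pair was itself counted for the class.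

For one more pair from the class, the difference at ωB97M-V/def2-TZVP can be put equal to the one at M06-2X/def2-TZVP, a rule that is off by 0.3 kcal/mol or less eight times out of ten; the ranking is kept in 113 of 128 ranked pairs; a difference changes by 0.2 kcal/mol in the median, a reaction energy on its own shifts by 0.3 kcal/mol: more, though not twice as much; the 0.3 kcal/mol reflects how the differences scatter, not how accurate either level is.

Carried over unchanged, this pair's difference would be off by 0.3 kcal/mol, within the 0.3 kcal/mol allowed; the ethyl member lies lower at M06-2X/def2-TZVP, while at ωB97M-V/def2-TZVP no lower member can be named.

How often such an estimate holds was counted on some computed cases of the class; for further cases it may hold less often.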